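Which bonds change in `COC(=O)O[C:7]1=[C:9](C)[N:6](C)[C:2](=[O:1])[C:5]1=[O:8]>>COC(=O)O[C:7](/[C:9](C)=[N:6]/C)=[C:5]=[O:8].[C-:2]#[O+:1]`, and what barrier does the calculation give for this step?

The step drawn here, read from left to right, is a loss of carbon monoxide from a pyrrole-2,3-dione to an imidoylketene.

Two bonds have to break, N6-C2 and C2-C5, and no bond forms between atoms that stand apart in the reactant. Both of these bonds end on C2, which leaves the molecule with its oxygen O1 as the small product `[C-]#[O+]`.

The reactant is a five-membered ring of N6, C2, C5, C7 and C9. C2 and C5 are neighbouring carbonyl carbons, C2 bearing O1 and C5 bearing O8, each by a double bond. N6 bears a methyl group, as does C9, and C7 bears the oxygen of a methyl carbonate group. C7-C9 is the double bond of the ring. The bonds of the methyl carbonate group are drawn alike on both sides of the reaction.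

Breaking N6-C2 and C2-C5 opens the ring. C2-O1, a double bond in the reactant, is drawn as a triple bond in the departing molecule, with a formal negative charge on C2 and a formal positive charge on O1. In the open chain, N6-C9 rises to a double bond, C5-C7 rises to a double bond, and C7-C9 drops to a single bond. C5-O8 is drawn double on both sides.

The open-chain product `C/[N:6]=[C:9](\C)[C:7](=[C:5]=[O:8])OC(=O)OC` has two new units: a ketene, in which C5 bears double bonds to both C7 and O8, and a carbon-nitrogen double bond between C9 and N6.

Electronic energies in the gas phase, barriers from the reactant at its lowest located minimum; both levels on geometries from B3LYP-D3(BJ)/def2-SVP. Between B3LYP-D3(BJ)/def2-SVP and B3LYP-D3(BJ)/def2-TZVP this step's barrier moves by -5.3 kcal/mol: from 51.3 kcal/mol to 46.0 kcal/mol. That move has a median of -5.0 kcal/mol in its class (176 steps computed alike) and runs from -5.6 kcal/mol to -4.4 kcal/mol in eight of ten: this step lies inside that span. The barrier at B3LYP-D3(BJ)/def2-SVP with the class's median added came within 0.6 kcal/mol of the barrier at B3LYP-D3(BJ)/def2-TZVP in eight of ten or more of these steps: allow for as much on a next step of the class. For this step too the sum came within the allowance: 46.3 kcal/mol, 0.3 kcal/mol from its barrier at B3LYP-D3(BJ)/def2-TZVP; taken as it is, the barrier at B3LYP-D3(BJ)/def2-SVP misses that at B3LYP-D3(BJ)/def2-TZVP by 5.3 kcal/mol; this step is one of the 176 steps counted.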